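`Fc1ccc([C:8]#[N+:7][CH2-:9])cc1.FC(F)C[C:3]#[CH:2]>>Fc1ccc([C:8]2=[N:7][CH2:9][C:3](CC(F)F)=[CH:2]2)cc1`

`Fc1ccc([C:8]#[N+:7][CH2-:9])cc1.COC(=O)OC[C:3]#[CH:2]>>COC(=O)OC[C:3]1=[CH:2][C:8](c2ccc(F)cc2)=[N:7][CH2:9]1`

Each of the two reactions drawn here, read from left to right, is a 1,3-dipolar cycloaddition of a nitrile ylide to an alkyne.

The ylide is the same molecule in both reactions, and both alkynes are terminal. The ylide carries a fluorophenyl ring on C8, with the fluorine opposite the point of attachment. C8 is triple-bonded to the positively charged N7, and N7 is joined to C9, a methylene carbon that bears the negative charge. In each alkyne, C2 carries a hydrogen and C3 carries a methylene carbon.

In both reactions two bonds form, C8-C2 and C9-C3, and none breaks as drawn. The C2-C3 triple bond of the alkyne appears as a double bond in the product, and the carbon-nitrogen triple bond of the ylide also appears as a double bond there.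

The one change is the group attached to the methylene on C3. In the difluoromethyl member it is a carbon with two fluorines and one hydrogen. In the methoxycarbonyloxy member it is an oxygen on a carbonyl carbon that bears a methoxy group. In both members that methylene stands between the group and C3, which puts the group on no reacting atom but on a neighbour of one.

Each product is a five-membered ring of C8, N7, C9, C3 and C2. The fluorophenyl ring stays on C8, C2 keeps its hydrogen, and the methylene with its group is a side chain on C3.

A barrier means, for both members, the height above the separated molecules; every barrier below is computed at B3LYP-D3(BJ)/def2-SVP in the gas phase; the geometries come from B3LYP-D3(BJ)/def2-SVP for both kinds of energy, the harmonic frequencies from the same level; a gap is called only where it is larger than 1.0 kcal/mol; the free energies are for 298.15 K, each molecule taken as an ideal gas at 1 atm; at the saddle point the two molecules move as one: of two molecules' translation and rotation only one molecule's is left, and the free energy counts that loss where the electronic energy does not.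

In electronic energy the barrier is 5.5 kcal/mol for the difluoromethyl member and 3.2 kcal/mol for the methoxycarbonyloxy member: the two lie 2.3 kcal/mol apart, and the methoxycarbonyloxy member has the lower barrier.

For the difluoromethyl member the barrier in free energy is 17.0 kcal/mol, for the methoxycarbonyloxy member it is 15.2 kcal/mol: the two lie 1.8 kcal/mol apart, and the methoxycarbonyloxy member has the lower barrier.

Between electronic energy and free energy the two barriers move by +11.5 kcal/mol (the difluoromethyl member) and +12.0 kcal/mol (the methoxycarbonyloxy member); the gap between the two, counted as the methoxycarbonyloxy member's barrier less the difluoromethyl member's, changes from -2.3 kcal/mol to -1.8 kcal/mol, by 0.5 kcal/mol.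

Among 164 counted pairs that 191 reactions of the class form, by size, the median move is 12.4 kcal/mol for a barrier and 0.5 kcal/mol for a gap, and eight gaps of ten move by 1.1 kcal/mol or less; among the 113 pairs with a called gap in electronic energy the order is the same in free energy for 100, the other way round for 1 and too close to call for 12; this pair is one of those counted.

When a further pair of the class is taken up, the gap in electronic energy carries over to free energy as it is, within 1.1 kcal/mol in eight cases of ten; the barriers themselves move at least twice as far: 12.4 kcal/mol in the median against 0.5 kcal/mol; these numbers are on the change of the kind of energy alone, not on how true the harmonic treatment is.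

Here the gap moves by 0.5 kcal/mol, which is within the allowance of 1.1 kcal/mol; the order of the two holds, with the methoxycarbonyloxy member the lower in electronic energy as in free energy.

How often such an estimate holds was counted on some computed cases of the class; for further cases it may hold less often.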